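At the reactant end of the path, before any bond has started to change, two separate molecules are present. The reaction as drawn is `CC(C)[C:3]([C:5](C)=[O:4])=[C:7]=[O:9].C[C:6]#[CH:2]>>CC(C)[c:3]1[c:5](C)[o:4][c:6](C)[cH:2][c:7]1=[O:9]`. As drawn, from left to right, this step is a [4+2] cycloaddition of an alpha-oxoketene with an alkyne to a 4H-pyran-4-one.

The ketene `C[C:5](=[O:4])[C:3](=[C:7]=[O:9])C(C)C` holds a chain of three atoms, C3, C7 and O9, joined by two double bonds, with C7 in the middle bonded to nothing else. C3 carries two further groups, an isopropyl group and an acetyl group. The acetyl group is made up of C5, its methyl group and the carbonyl oxygen O4, which is double-bonded to C5. O4 and C7 are thus linked through C5 and C3, a run of four atoms. The alkyne `[CH:2]#[C:6]C` is propyne, with C6 and C2 joined by a triple bond. C6 bears a methyl group; C2 is the terminal carbon and bears a hydrogen atom.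

Two bonds form, and each joins one molecule to the other. O4-C6 is a new bond from the carbonyl oxygen to the methyl-bearing carbon of the alkyne. C7-C2 is a new bond from the middle atom of the ketene chain to the hydrogen-bearing carbon of the alkyne. No bond breaks outright: every other change is one of bond order between atoms that stay joined. C6-C2 drops to a double bond. O4-C5 drops to a single bond, C3-C7 drops to a single bond, and C5-C3 rises to a double bond. C7-O9 is drawn double on both sides of the reaction.

At the reacting atoms, the alkyne brings a methyl group to the O4-C6 bond and a hydrogen atom to the C7-C2 bond. C7 has C3 next to it, with the isopropyl group on C3, and O4 has C5 next to it, with a methyl group on C5. The product is `C[c:6]1[cH:2][c:7](=[O:9])[c:3](C(C)C)[c:5](C)[o:4]1`. C3, C5, O4, C6, C2 and C7 make up its six-membered ring, in that order around the ring, with O4 as the one ring oxygen. On that ring C3 keeps the isopropyl group, C5 and C6 each keep a methyl group, C2 keeps its hydrogen atom, and C7 carries O9 as a carbonyl oxygen outside the ring.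

How far a bond has come means the share that it has made of its change in Wiberg bond order between the path's two ends; energies are electronic, at B3LYP-D3(BJ)/def2-SVP, in the gas phase, counted from the complex of the two partners. The step has a barrier of 20.0 kcal/mol and a reaction energy of -59.9 kcal/mol. The saddle point in numbers: O4-C6 2.33 Å (bond order 0.12) and C7-C2 1.99 Å (bond order 0.39). The 286 steps of its class, computed alike, have a median of 24% for how far the two forming bonds have come at the saddle point, and eight of ten lie between 15% and 27%; here it is 23% on the mean: this step lies inside that span. Up to a reaction energy of -58.4 kcal/mol, their median, these steps make up the more downhill half, with saddle points at a median of 23%; the other half at 25%: in this class the bonds have come less far at the saddle points of the more downhill steps; this step is of the more downhill half. Taken class by class, 159 classes computed alike: the classes' saddle points lie at a median of 26% in the third with the most downhill median reaction energies (-108.0 kcal/mol to -34.6 kcal/mol), 39% in the middle third, 51% in the third at the uphill end (-9.5 kcal/mol to +38.3 kcal/mol); this step's class, at -58.4 kcal/mol, belongs to the first third; for related steps textbooks know this direction, the more downhill the earlier the saddle point, as the Hammond postulate. Of every 100 steps of this step's class 0 have the bond in O4-C6's place further along at the saddle point, 66 the one in C7-C2's place, and in 34 the two are level or no call can be made; in this step C7-C2 is the further along. In this step's class the bonds have come within 9 points of the class's median in eight of ten or more of the steps: so much to allow for on a next step of the class; less far the more downhill that next step is.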